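Two molecules, `C=CC(=C)Cl` and `C=CC(=O)NC`, can meet in four ways, and all four paths start from these same structures. What has to be known before any number? The atoms need names, and the endo para path supplies them: `Cl[C:5]([CH:2]=[CH2:4])=[CH2:3].CNC(=O)[CH:7]=[CH2:1]>>CNC(=O)[C@@H:7]1[CH2:4][CH:2]=[C:5](Cl)[CH2:3][CH2:1]1`. In `Cl[C:5]([CH:2]=[CH2:4])=[CH2:3]` the chlorine stands on C5, and the chain of four carbons runs C3, C5, C2, C4. In `CNC(=O)[CH:7]=[CH2:1]` the amide group stands on C7, and C1 is the methylene end.

Every path joins the chain ends C3 and C4 to C1 and C7. Two bonds form on each path, and the product ring holds six carbons. C2-C5 rises to a double bond. C4-C2 drops to a single bond, C5-C3 drops to a single bond and C7-C1 drops to a single bond.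

The fork lies in which ends meet. On the two para paths the new bonds are C4-C7 and C3-C1, and the endo para path ends in `CNC(=O)[C@@H:7]1[CH2:4][CH:2]=[C:5](Cl)[CH2:3][CH2:1]1`. On the two meta paths the new bonds are C4-C1 and C3-C7, and the exo meta path ends in `CNC(=O)[C@H]1CCC=C(Cl)C1`. Within each pair the bonds are the same and only the name differs, endo or exo. In all four transition states the reacting atoms form a ring of six atoms, and in all four the amide carbonyl group is s-cis to the reacting double bond beside it.

A sceptic fixes the terms before asking anything: the bond orders are of Wiberg's kind, in the IAO basis and the charges are IAO charges, at B3LYP-D3(BJ)/def2-SVP. Now the open questions. How far have the new bonds come at each transition state? How high is each barrier? Do the names para and meta, endo and exo, go with any difference between the transition states?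

Start with the endo para path, where C4-C7 and C3-C1 are the new bonds. On average the two forming bonds stand at 35% of their change in bond order at the transition state of the endo para path. How high does that saddle point stand? For every energy that comes, barriers are counted from the separated molecules; unless something else is named they are given in electronic energy, in the gas phase, at ωB97M-V/def2-TZVP//B3LYP-D3(BJ)/def2-SVP. This path has an 18.0 kcal/mol barrier in electronic energy above the separated molecules at ωB97M-V/def2-TZVP//B3LYP-D3(BJ)/def2-SVP in the gas phase on the endo para path.

Turn to the exo meta path, with C4-C1 and C3-C7 as the new bonds: on average the two forming bonds stand at 35% of their change in bond order at the transition state of the exo meta path. In the calculation this path comes to a 17.0 kcal/mol barrier in electronic energy above the separated molecules at ωB97M-V/def2-TZVP//B3LYP-D3(BJ)/def2-SVP in the gas phase on the exo meta path.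

The exo para path keeps the para bonds, C4-C7 and C3-C1: on average the two forming bonds stand at 35% of their change in bond order at the transition state of the exo para path. Computed, this path shows a 16.6 kcal/mol barrier in electronic energy above the separated molecules at ωB97M-V/def2-TZVP//B3LYP-D3(BJ)/def2-SVP in the gas phase on the exo para path.

That leaves the endo meta path, with C4-C1 and C3-C7 once again: on average the two forming bonds stand at 35% of their change in bond order at the transition state of the endo meta path. This path has an 18.0 kcal/mol barrier in electronic energy above the separated molecules at ωB97M-V/def2-TZVP//B3LYP-D3(BJ)/def2-SVP in the gas phase on the endo meta path.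

Do the two exo paths stand apart? The barrier in electronic energy above the separated molecules at ωB97M-V/def2-TZVP//B3LYP-D3(BJ)/def2-SVP in the gas phase of the exo meta path and that of the exo para path lie 0.4 kcal/mol apart, which counts as about the same. The exo para path and the exo meta path lie too close to name a winner. And the two endo paths? The barrier in electronic energy above the separated molecules at ωB97M-V/def2-TZVP//B3LYP-D3(BJ)/def2-SVP in the gas phase on the endo meta path, 18.0 kcal/mol, and that on the endo para path, 18.0 kcal/mol, are about the same. Now set an exo path beside an endo path with the same bonds: going from the exo para path to the endo para path raises the barrier in electronic energy above the separated molecules at ωB97M-V/def2-TZVP//B3LYP-D3(BJ)/def2-SVP in the gas phase by 1.4 kcal/mol, from 16.6 kcal/mol to 18.0 kcal/mol. Across the fork to the meta bonds, the barrier in electronic energy above the separated molecules at ωB97M-V/def2-TZVP//B3LYP-D3(BJ)/def2-SVP in the gas phase on the endo meta path, 18.0 kcal/mol, is higher than that on the exo para path, 16.6 kcal/mol. Over the whole set the calculation finds a range of 1.4 kcal/mol between the lowest and the highest value of the barrier in electronic energy above the separated molecules at ωB97M-V/def2-TZVP//B3LYP-D3(BJ)/def2-SVP in the gas phase in the series.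

What of the products themselves? In rising order of the reaction energy in electronic energy between the separate, relaxed molecules of the two sides at ωB97M-V/def2-TZVP//B3LYP-D3(BJ)/def2-SVP in the gas phase: the endo para path, -48.5 kcal/mol, and the exo para path, -48.5 kcal/mol, and the endo meta path, -48.3 kcal/mol, and the exo meta path, -48.3 kcal/mol, about the same.

Where do the saddle points stand on the way from the starting structures to the products? The transition state is early in all four paths. How evenly do the two new bonds grow on each path? In rising order of the synchronicity at the transition state: the endo para path, 0.78, and the exo para path, 0.78, about the same; the endo meta path, 0.84, and the exo meta path, 0.84, about the same.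

One atom can be compared directly across the fork: the carbon that bears the amide group. The calculation has a charge of -0.21 e on C7 at the transition state of the exo para path, beside a charge of -0.19 e on C7 at the transition state of the exo meta path.

Which of the two new bonds has come further on the exo para path? At the transition state of the exo para path, C3-C1 is further along than C4-C7.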